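The forecaster thought the aldehyde would be the weak member of this pair. The step in question is drawn as `Cl[C:6]1=[CH:8]C[CH:4]=[CH:3]1.FC(F)C[CH:9]=[O:2]>>FC(F)C[C@H:9]1[C@H:8]2C[C@H:4]([CH:3]=[C:6]2Cl)[O:2]1`. The step drawn here, read from left to right, is a hetero-Diels-Alder reaction of a diene with a heterodienophile. Partner A is `Cl[C:6]1=[CH:8]C[CH:4]=[CH:3]1`, which bears C3, C4, C6 and C8, and partner B is `[O:2]=[CH:9]CC(F)F`, which bears O2 and C9.

What can be read from the drawing alone? C8-C9 and C4-O2 form. C6-C3 rises to a double bond. C8-C6 drops to a single bond, C3-C4 drops to a single bond and C9-O2 drops to a single bond. The five-membered ring of partner A carries the chlorine on C6, and the side chain of partner B ends in two fluorines.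

What would someone with only these structures have to judge? The forecaster reasoned that aldehydes should be weak partners in this role unless strongly activated. It thought the only help here would be the difluoromethyl group two bonds from C9, and it judged that help to be slight. The forecaster assumed the chlorine on C6 would leave partner A close to its parent ring in reactivity. The forecaster inferred a barrier height from these points.

The forecaster expected C8-C9 to be the shorter of the two new contacts at the transition state because C8 should be the nucleophilic end and C9 the electrophilic one. It expected C4-O2 to be noticeably longer because the oxygen should be the less electrophilic end and the new bond should be polar. The forecaster concluded that the transition state would sit roughly midway along the path, and it called that central.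

Each of these claims needs its own test, and the height of the climb comes up for testing before anything else. The terms need fixing before a height can be named: what follows is electronic energy at PBE0-D3(BJ)/def2-TZVP on geometries from B3LYP-D3(BJ)/def2-SVP in the gas phase, with each barrier counted from the separated molecules, wherever nothing else is named. The transition state computed for this step is the exo one. One answer is a barrier that comes to 14.6 kcal/mol above the separated molecules, in electronic energy at B3LYP-D3(BJ)/def2-SVP in the gas phase. The second answer is a barrier that comes to 14.2 kcal/mol above the separated molecules, in electronic energy at PBE0-D3(BJ)/def2-TZVP//B3LYP-D3(BJ)/def2-SVP in the gas phase. The blind forecast of 24.0 kcal/mol for the barrier in electronic energy above the separated molecules at PBE0-D3(BJ)/def2-TZVP//B3LYP-D3(BJ)/def2-SVP in the gas phase was 9.8 kcal/mol too high.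

What does the whole step pay back? The calculation gives a reaction energy that comes to -16.3 kcal/mol between the separate, relaxed molecules of the two sides, in electronic energy at PBE0-D3(BJ)/def2-TZVP//B3LYP-D3(BJ)/def2-SVP in the gas phase.

Is there anything between the two ends of the path that a careful reader has to allow for? The path has a single stage, and the saddle point has a single imaginary frequency of 483i cm-1.

What does reaching that saddle point cost each molecule? The electronic distortion energy of partner A at B3LYP-D3(BJ)/def2-SVP in the gas phase, 21.0 kcal/mol, is larger than that of partner B, 17.3 kcal/mol. Against that stands an electronic interaction energy of -23.6 kcal/mol between the two distorted partners at the transition state at B3LYP-D3(BJ)/def2-SVP in the gas phase.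

Now the geometry. How long is the new carbon-carbon contact? The optimised structure has C8-C9 at 1.93 Å at the transition state. The forecast of 2.05 Å for C8-C9 was 0.12 Å too long, which counts as a hit.

And at the oxygen? The same structure has C4-O2 at 2.17 Å. The forecast of 2.28 Å for C4-O2 was 0.11 Å too long, which counts as a hit.

For scale, the computed product has C8-C9 at 1.56 Å at the product end of the path and C4-O2 at 1.46 Å.

Lengths alone leave open how much bonding is present, so a measure is needed. By bond order is meant the Wiberg bond order in the IAO basis, by charge the IAO charge, at B3LYP-D3(BJ)/def2-SVP. The saddle point carries a C8-C9 bond order of 0.52 at the transition state and a C4-O2 bond order of 0.29. The old carbonyl bond stands at a C9-O2 bond order of 1.40.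

Which pair of frontier orbitals stands closest? The gap from the HOMO of partner A to the LUMO of partner B at B3LYP-D3(BJ)/def2-SVP, 4.9 eV, is smaller than the gap from the HOMO of partner B to the LUMO of partner A at B3LYP-D3(BJ)/def2-SVP, 6.6 eV. Does charge travel that way at the saddle point? Partner A has given up 0.28 e of charge at the transition state, and partner B has taken up 0.28 e of charge at the transition state.

What is moving in the mode that crosses the saddle point? Of the stretching of the two forming bonds in the imaginary mode, C8-C9 makes up 73%.

One question remains, and it asks where on the path this structure stands. C8-C9 has made 54% of its change in bond order at the transition state, and C4-O2 has made 31% of its change in bond order. On average the two forming bonds stand at 43% of their change in bond order. The blind forecast that the transition state would be central holds: this is a central transition state.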